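The bonds to be made in `O=[C:3]=[C:7](F)F.C[C:9]#[C:8]c1ccco1>>C[C:9]1=[C:8](c2ccco2)[C:3](=O)[C:7]1(F)F` are C7-C9 and C3-C8, and the bonds that give up part of their multiple bonding are the double bond C7-C3 and the triple bond C8-C9. The step drawn here, read from left to right, is a [2+2] cycloaddition of a ketene with an alkyne to a cyclobutenone. The ketene `O=[C:3]=[C:7](F)F` has C3 as its central carbon, double-bonded to oxygen on one side and to C7 on the other, and C7 carries two fluorine atoms. The alkyne `C[C:9]#[C:8]c1ccco1` is internal: C9 bears a methyl group, and C8 bears a furan ring, attached through the ring carbon next to the ring oxygen. The two alkyne ends differ, so the drawing fixes a pairing: the difluorinated C7 is joined to the methyl-bearing C9, and the carbonyl carbon C3 to the furan-bearing C8. The product `C[C:9]1=[C:8](c2ccco2)[C:3](=O)[C:7]1(F)F` contains a new four-membered carbon ring, in the sequence C3, C7, C9, C8. In this ring C7-C3 drops to a single bond, C3 is a ring ketone carbon, C7 is a saturated carbon with both fluorine atoms, and C8-C9 is the ring's double bond. Both barriers are electronic energies in the gas phase, counted from the separated molecules, on geometries from B3LYP-D3(BJ)/def2-SVP. This step's barrier reads 2.0 kcal/mol at B3LYP-D3(BJ)/def2-SVP and 3.9 kcal/mol at B3LYP-D3(BJ)/def2-TZVP, a move by +1.9 kcal/mol. Over 102 steps of the class, computed alike, that change has a median of +3.0 kcal/mol; its middle eight tenths run from +2.2 kcal/mol to +4.3 kcal/mol: this step lies under the lower end of that span. For a next step computed alike expect the barrier at B3LYP-D3(BJ)/def2-TZVP within 1.3 kcal/mol of its barrier at B3LYP-D3(BJ)/def2-SVP plus the class's median: eight of ten or more of the steps counted came within the allowance. Left as they are, this step's two barriers are 1.9 kcal/mol apart; the class's median added gives a sum of 5.0 kcal/mol, 1.1 kcal/mol away: within the allowance; that allowance is the span's longer side from the median: a step can lie beyond the end nearer the median and within the allowance. This step is not among the 102 steps counted.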